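I begin with the drawing: `c1ccccc1[C:7]1O[C@@H]([CH:1][N:5]=1)C(O)=O.O(C)C(=O)[CH:9]=[CH2:8]>>COC(=O)[CH:9][CH2:8][C@@H:1]1[C@@H](C(O)=O)O[C:7](c2ccccc2)=[N:5]1`. The forecaster pictured C1 as a ring radical attacking the terminal carbon C8. The step is an attack of a carbon radical on an alkene with an acceptor group.

I read the structures myself now. C1 sits in the ring between N5 and the carbon that bears the carboxylic acid group. C7 bears the phenyl group and lies between N5 and the ring oxygen. C9 bears the ester group. One bond forms: C1-C8. In the product the unpaired electron stands on C9.

How high is the barrier? I want the whole forecast in front of me before any number. The forecaster reasoned that the orbital of the unpaired electron on C1 would overlap with the C7-N5 pi bond. It reasoned that this delocalisation should make the radical more stabilised than a simple alkyl radical. The addition would sacrifice that delocalisation, so the step should have a higher barrier than for an unstabilised radical. The forecaster expected some polar help from donation into the alkene. The forecaster judged that the carboxylic acid group would cost little because the alkene could approach from the opposite ring face. The forecaster argued that the attraction between the two partners must be partly given up. It reasoned that tightening the soft modes at the saddle point should add free energy on top. It guessed a barrier from these costs.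

How long is the forming bond? The forecaster expected a moderately exothermic addition with a transition state early, but not extremely so. It expected the forming C1-C8 bond to be long, longer than for a very reactive alkyl radical, but that comparison is mistaken: a more reactive radical normally has the earlier transition state and the longer forming bond.

Now I open the calculation. Barriers count from the complex of both partners, as gas-phase free energy (1 atm, 298 K, low modes treated after Grimme). Energies and geometries were obtained with the neural network potential OrbMol v2.

Height comes first for me. The calculation yields a 13.5 kcal/mol barrier. The blind guess of 13.0 kcal/mol for the barrier turned out 0.5 kcal/mol too low. The start is one located arrangement of the partners, in one conformer, which need not be the lowest.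

I commit to that and ask for the balance of the step. Here I have a -8.7 kcal/mol reaction energy, from start to end of the path.

Geometry next. Take the two alkene carbons. I read C8-C9 measuring 1.32 Å at the path's reactant end, C8-C9 measuring 1.36 Å at the saddle point and C8-C9 measuring 1.48 Å in the path's last minimum.

Now the ring bond on the nitrogen side of the radical carbon. I note N5-C1 measuring 1.32 Å at the start of the path, N5-C1 measuring 1.37 Å at the saddle point and N5-C1 measuring 1.46 Å at the path's end.

The neighbouring ring bond comes up next. Its values are C7-N5 measuring 1.33 Å at the path's start, C7-N5 measuring 1.29 Å in the transition state and C7-N5 measuring 1.27 Å at the product end.

The new bond remains. I find a C1-C8 distance of 1.54 Å at the path's end, and C1-C8 measuring 2.17 Å at the saddle point. The guess of 2.27 Å for C1-C8 was 0.10 Å too long. The potential aims to copy ωB97M-V with def2-TZVPD.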